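The bonds that have to be broken in `CCC(=O)[C:1]1=[C:4](OC)[CH2:8][S:6](=O)(=O)[CH2:3]1>>CCC(=O)[C:1]([C:4](OC)=[CH2:8])=[CH2:3].O=[S:6]=O` are C8-S6 and C3-S6, and no bond has to be made between atoms that were not already joined. The step drawn here, read from left to right, is a cheletropic loss of sulfur dioxide from a 3-sulfolene to a diene.

The reactant `CCC(=O)[C:1]1=[C:4](OC)[CH2:8][S:6](=O)(=O)[CH2:3]1` contains a five-membered ring of four carbon atoms and one sulfur atom. Read round from the sulfur, the ring runs through S6, C3, C1, C4 and C8 and closes back on S6. C3 and C8 are methylene carbons, each bonded to S6, while C1 and C4 are the two carbons of the ring double bond. S6 carries two oxygen atoms, each doubly bonded to it, and these stay on it: the sulfur leaves with both of them as sulfur dioxide, `O=[S:6]=O`. Once C8-S6 and C3-S6 have broken, the chain of C3, C1, C4 and C8 remains in one piece as the open diene `C=C(OC)C(=C)C(=O)CC`.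

Three bonds inside that chain change their order. C8-C4 rises to a double bond, C1-C3 rises to a double bond, and C4-C1 drops to a single bond. The one double bond of the ring, between C1 and C4, is thereby replaced by two double bonds at the ends of the chain, with C1 and C4 joined by a single bond at its centre.

Both substituents of this step sit on the ring double bond. C1 bears a propanoyl group, whose carbonyl carbon is bonded directly to C1 and which ends in an ethyl group. C4 bears a methoxy group, attached through its oxygen. Neither group has a bond among those that change, and each stays on the same carbon in the diene. C3 and C8 carry hydrogens and no substituent, and they become the two methylene ends of the diene.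

As drawn, the two carbon-sulfur bonds are therefore different: C3-S6 stands next to the carbon with the propanoyl group, and C8-S6 next to the carbon with the methoxy group. The drawn ends state which bonds change and leave open the extent of each change at any point between them.

Counted from the minimum at the reactant end of the path, the energies are electronic, at B3LYP-D3(BJ)/def2-SVP in the gas phase; how far a bond has come is measured by the share made of its change in Wiberg bond order from end to end of the path. 18.6 kcal/mol is the barrier, -4.6 kcal/mol the reaction energy. At the saddle point C8-S6 measures 2.10 Å (bond order 0.49) and C3-S6 measures 2.38 Å (bond order 0.31). 49%: so far, on the mean, the two breaking bonds have come at the saddle point; over 408 steps of the class, computed alike, the median is 54%, and the middle eight tenths run from 50% to 58%: this step lies at the lower edge of that span. Halved at the median of their reaction energies, +1.1 kcal/mol, these steps show a median of 54% at the saddle points of the half with the lower reaction energies and of 55% in the other half: in this class the two halves do not part clearly; this step is of the half with the lower reaction energies. Its class beside two others computed alike, in the order of their median reaction energies; each gives that median and the median of how far the bonds have come at the saddle points: a 1,3-dipolar cycloaddition of an azomethine imine to an alkyne, 57 steps: -58.7 kcal/mol, 24%; a [3,3]-sigmatropic rearrangement of an allylic cyanate or thiocyanate to an isocyanate or isothiocyanate, 162 steps: -29.8 kcal/mol, 38%; this step's class, 408 steps: +1.1 kcal/mol, 54%. A basis as small as def2-SVP describes oxidised sulfur poorly. With the geometries unchanged, a better level, ωB97M-V/def2-TZVP, gives this step a barrier of 31.9 kcal/mol and a reaction energy of +9.9 kcal/mol. In electronic energy the step is therefore uphill, not downhill. At ωB97M-V/def2-TZVP the median reaction energy for this step's class would be about +14 kcal/mol in place of +1.1 kcal/mol.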